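Notes for later, on one blind forecast set beside the numbers. The forecaster saw the drawn structures, the list of bonds that change, the level of theory and the medium. It saw no length, no bond order, no charge and no energy from the calculation.

The reaction is `C[CH:3]([CH3:8])[C@H:4]1C[C@H:6]1[OH:7]>>[CH4:8].C/[CH:3]=[CH:4]/C[CH:6]=[O:7]`. The reactant `C[CH:3]([CH3:8])[C@H:4]1C[C@H:6]1[OH:7]` is a cyclopropane ring with a hydroxyl group on C6 and an isopropyl group on C4. C3 is the isopropyl carbon bonded to C4, and C8 is one of its two methyl carbons. O7 is the hydroxyl oxygen and H7 is its hydrogen. Reading the two sides against each other: O7-H7 breaks, C4-C6 breaks, C8-C3 breaks, and C8-H7 forms. C6-O7 rises to a double bond and C3-C4 rises to a double bond. The products are methane, `[CH4:8]`, and an open-chain aldehyde with one carbon-carbon double bond, `C/[CH:3]=[CH:4]/C[CH:6]=[O:7]`. At the transition state the reacting atoms H7, O7, C6, C4, C3 and C8 form a ring of six atoms.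

Now the reasoning from the structures alone. The forecaster reasoned that the step would behave like a retro-ene reaction in which the transferred hydrogen would carry off a methyl carbon. The forecaster thought that opening the three-membered ring would release energy. It reasoned that the ring opening and the hydroxyl group would pull electrons toward the new carbonyl group. The forecaster judged the isopropyl group to be the costly part. It reasoned that C8 was a saturated carbon and that the bond to it would get no allylic weakening. The forecaster expected the cleavage at C8 and the new bond to H7 to be expensive at the transition state. The barrier was therefore expected to lie above that of an ordinary retro-ene step. The forecaster expected it to stay below a simple homolysis. The forecaster reasoned that the ring opening and the making of methane would pull the reaction along.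

On geometry, the forecaster expected a central transition state. The forecaster pictured H7 somewhere in the middle between O7 and C8 and expected O7-H7 to be stretched accordingly. The forecaster expected C4-C6 to be lengthened but not severed. The forecaster reasoned that this ring bond would have to break in concert with a slower cleavage of C8-C3.

Now the lengths. For the three bonds that break, the calculation gives O7-H7 at 0.96 Å in the reactant as the data set optimised it, C4-C6 at 1.50 Å and C8-C3 at 1.53 Å. At the saddle point it gives 1.35 Å for C8-H7 and 1.21 Å for O7-H7 and 1.73 Å for C4-C6 and 2.22 Å for C8-C3 at the transition state. Setting the two carbon-carbon bonds side by side: C8-C3 at the transition state, 2.22 Å, is longer than C4-C6, 1.73 Å. The new bond of methane comes out with C8-H7 at 1.09 Å in the products as the data set optimised them together. The calculation also finds a single imaginary frequency of 1458i cm-1.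

Lengths alone do not say what share of its change each bond has made, and for that I need bond orders. The charges are IAO charges and the bond orders are of Wiberg's kind, in the IAO basis, at B3LYP-D3(BJ)/def2-SVP on the data set's geometries. On the hydrogen transfer: C8-H7 has made 45% of its change in bond order at the transition state, and O7-H7 has made 50% of its change in bond order. O7-H7 and C8-H7 are about equally far along at the transition state. On the carbon skeleton: C4-C6 has made 38% of its change in bond order at the transition state, and C8-C3 has made 61% of its change in bond order. At the transition state, C4-C6 is less advanced than C8-C3. The forecaster's guess that C8-C3 would be the slower of the two to break does not hold. Over the whole set, on average the four forming and breaking bonds stand at 49% of their change in bond order at the transition state. Next, the calculation gives a bond order of 1.27 for C6-O7 and a bond order of 1.35 for C3-C4. For the methyl carbon the charges are -0.38 e on C8 in the reactant as the data set optimised it and -0.56 e on C8 at the transition state. For the hydrogen the calculation gives 0.34 e on H7 in the reactant as the data set optimised it and 0.26 e on H7 at the transition state.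

That leaves the energies. A convention to note down: what follows is electronic energy at ωB97X-D3/def2-TZVP in the gas phase wherever nothing else is named, with each barrier counted from the reactant as the data set optimised it. The energies at ωB97X-D3/def2-TZVP are those of the data set of Grambow, Pattanaik and Green; the set checked that the motion of the imaginary mode fits the bonds that change and reports no path followed down from the saddle point; bond orders, charges and any energy named at B3LYP-D3(BJ)/def2-SVP are ours, on the data set's geometries. The calculation gives a barrier of 73.8 kcal/mol in electronic energy at ωB97X-D3/def2-TZVP in the gas phase (above the reactant as the data set optimised it). Between the two sides it gives a reaction energy of 2.7 kcal/mol in electronic energy at ωB97X-D3/def2-TZVP in the gas phase (between the two sides as the data set optimised them). The back reaction has a reverse barrier of 71.1 kcal/mol in electronic energy at ωB97X-D3/def2-TZVP in the gas phase (above the products as the data set optimised them together, as one complex).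

Verdicts, item by item. On the height: the blind forecast of 62.0 kcal/mol for the barrier in electronic energy at ωB97X-D3/def2-TZVP in the gas phase (above the reactant as the data set optimised it) came out 11.8 kcal/mol too low. On the look of the saddle point: the blind forecast that the transition state would be central holds: the saddle point is central. On the hydroxyl bond: the blind forecast of 1.25 Å for O7-H7 at the transition state came out 0.04 Å too long, which counts as a hit. On the ring bond: the forecast of 2.15 Å for C4-C6 came out 0.42 Å too long.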